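`O=[CH:9][NH:6]O[CH:5]=[O:3]`

Look at the drawing for the bonds to make and break, N6-C5, C9-O3, N6-C9 and C5-O3: `O=[CH:9][NH:6]O[CH:5]=[O:3]>>O=[CH:9][O:3][CH:5]1O[NH:6]1`. This step is classed by the bonds that change in it: a carbon-nitrogen bond forms, a carbon-oxygen bond forms, a carbon-nitrogen bond breaks and a carbon-oxygen double bond becomes a single bond; the other members are steps that start from one molecule, taken from two public data sets and computed anew, that share this pattern. Of a structure only the changing bonds, and which of them have an atom in common, decide on membership; 9 non-hydrogen atoms is the largest member's size. The starting molecule is a hydroxylamine with a formyl group at each end. C9, with its hydrogen and its double-bonded oxygen, is bonded to N6. C5, with its hydrogen and with O3 as its carbonyl oxygen, is bonded to the unlabelled oxygen that links it to N6. N6 bears one hydrogen, C9 and that unlabelled oxygen. In this step N6-C9 breaks, and the formyl group on nitrogen comes away from N6. C9-O3 is a new bond, and it puts that formyl carbon on the carbonyl oxygen of the other formyl group. C5-O3 drops to a single bond, and N6-C5 forms at that same carbon. The reacting atoms N6, C5, O3 and C9 form a ring of four atoms at the saddle point. What is new in the product is a three-membered ring of C5, N6 and the unlabelled oxygen: C5 bears a hydrogen and O3, O3 links C5 to the formyl carbon C9 as a formate ester, and N6 bears one hydrogen. B3LYP-D3(BJ)/def2-SVP, gas phase, for energies, geometries and harmonic frequencies alike; in this class one molecule passes through the saddle point, and both barriers count from the minimum at the reactant end of the path. Vibrations keep half a quantum each even at absolute zero: the zero-point energy; its change on the way to the saddle point goes into the barrier. For this step the calculation gives 66.6 kcal/mol in electronic energy and 65.3 kcal/mol with zero-point energy: its correction is -1.3 kcal/mol. In the 104 steps counted for this class the median correction is -1.8 kcal/mol, four in five from -3.2 kcal/mol to -0.8 kcal/mol; this step's correction lies inside that range. Taking 1.8 kcal/mol off the electronic barrier of each of these steps gave the one with zero-point energy to within 1.4 kcal/mol in at least four cases in five: the margin to keep. Here: 64.8 kcal/mol with the median correction, 65.3 kcal/mol by the calculation: 0.5 kcal/mol apart, inside the margin.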